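Look at the two reactants with me before any number comes in. The hydrogen member is `C=[C:8](/[C:5](C)=[N:3]/O)[CH3:4]`, the hydroxy member is `C=[C:8](/[C:5](C)=[N:3]/O)[CH2:4]O`. In both you see a terminal methylene group on C8, a methyl group on C5, and a hydroxy group on N3. C4 is the saturated carbon attached to C8. What has to happen between reactant and product? C4-C8 breaks and C4-N3 forms, and the four reacting atoms C4, C8, C5 and N3 make up a ring of four at the saddle point. The products are `C=C=C(C)N(C)O` and `C=C=C(C)N(O)CO`.

Where does the one change sit? On C4 itself, the atom that gives up one bond and takes on another. In one member C4 carries three hydrogens. In the other, one of these hydrogens is replaced by a hydroxy group.

What would you guess from that alone? A forecaster who saw only the structures reasoned that the migrating carbon would be weakly bound to both of its partners at the saddle point. It reasoned that an oxygen directly on that carbon could share its lone pairs with a partly vacant or radical-like centre. It thought that a plain hydrogen would offer nothing of the kind. The forecaster expected the hydroxy member to have the lower barrier. It reasoned that the benefit would be felt only in part, so the gap should stay limited.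

Now the energies, and a word on convention: unless something else is named, an energy here is an electronic energy at B3LYP-D3/TZVP in the gas phase, and a barrier is counted from the reactant as the data set optimised it on its own. The energies are the RGD1 data set's own, at B3LYP-D3/TZVP; the set assigned each saddle point to its reaction with a trained classifier and reports no path followed from any of them at a DFT level; bond orders and charges are ours, at B3LYP-D3(BJ)/def2-SVP on the data set's geometries. On the two barriers: the blind forecast that the hydroxy member would have the lower barrier holds: the barrier in electronic energy at B3LYP-D3/TZVP in the gas phase (above the reactant as the data set optimised it on its own) for the hydroxy member, 87.7 kcal/mol, is lower than that for the hydrogen member, 97.7 kcal/mol. The calculation gives the difference directly: the barrier in electronic energy at B3LYP-D3/TZVP in the gas phase (above the reactant as the data set optimised it on its own) of the hydroxy member lies 10.0 kcal/mol below that of the hydrogen member. On the size of the gap: the blind forecast of 3.0 kcal/mol for the gap by which the hydroxy member would lie below the other, both barriers taken in electronic energy at B3LYP-D3/TZVP in the gas phase (above the reactant as the data set optimised it on its own), came out 7.0 kcal/mol too small.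

Next, set the two saddle points side by side. A note on terms: by bond order is meant the Wiberg bond order in the IAO basis, by charge the IAO charge, at B3LYP-D3(BJ)/def2-SVP on the data set's geometries. The group stands on C4. The bonds to ask about are C4-C8 and C4-N3. For the hydroxy member the calculation finds that C4-C8 is further along than C4-N3 at the transition state of the hydroxy member. How evenly do the bonds change? The calculation finds that the synchronicity at the transition state of the hydroxy member, 0.72, is smaller than that at the transition state of the hydrogen member, 0.86. On the position of the saddle point, the transition state is central in both members, and the two members are about the same in the mean share of their change in bond order that the two forming and breaking bonds have made and the charge on C8, all at the transition state.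

What charge sits on the migrating carbon? According to the calculation, the charge on C4 at the transition state of the hydrogen member, -0.35 e, is more negative than that at the transition state of the hydroxy member, 0.01 e. And where do the two steps come out in energy? The calculation finds that the reaction energy in electronic energy at B3LYP-D3/TZVP in the gas phase (between the molecules of the two sides, each as the data set optimised it on its own) for the hydroxy member, 28.5 kcal/mol, is lower than that for the hydrogen member, 33.0 kcal/mol.

That leaves the atom that receives C4. For N3 the calculation finds that the charge on N3 at the transition state of the hydroxy member, -0.18 e, is more negative than that at the transition state of the hydrogen member, -0.07 e. Does the charge on N3 go along with the barrier in this pair?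

In this pair the lower barrier in electronic energy at B3LYP-D3/TZVP in the gas phase goes with the more negative charge on N3 at the transition state.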